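`C/[CH:8]=[O+:2]/[O-:5].CO/[CH:7]=[CH:9]/[N+](=O)[O-]`

The bonds at issue are C8-C7 and O5-C9, the two that form in `C/[CH:8]=[O+:2]/[O-:5].CO/[CH:7]=[CH:9]/[N+](=O)[O-]>>CO[C@@H:7]1[C@@H:8](C)[O:2][O:5][C@H:9]1[N+](=O)[O-]`. As drawn, from left to right, this step is a 1,3-dipolar cycloaddition of a carbonyl oxide to an alkene.

The labels carry the reading of the structures. C8 is the carbon of the carbonyl oxide; it carries the methyl group and is drawn doubly bonded to O2, the middle atom of the dipole, which bears the formal positive charge. O5 is the terminal oxygen and bears the formal negative charge. On the alkene, C7 carries the methoxy group and C9 carries the nitro group. C7-C9 is drawn as the double bond between them. The new links join C8 to C7 and O5 to C9, so a ring closes through O2. C8-O2 drops to a single bond. C7-C9 drops to a single bond. O2 and O5 stay bonded to each other, now as two neighbouring ring atoms. The drawn product has a five-membered ring, with the methyl group, the methoxy group and the nitro group each on a ring carbon.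

Energies and bond orders come next. Throughout, barriers are counted from the complex of the two partners; unless something else is named they are given in electronic energy, in the gas phase, at B3LYP-D3(BJ)/def2-SVP. In the same way, the bond orders are of Wiberg's kind, in the IAO basis and the charges are IAO charges.

How far apart do C8 and C7, and O5 and C9, stand at the start of the stretch in which these bonds change? 2% into the stretch of the path in which the bonds change, the electronic energy at B3LYP-D3(BJ)/def2-SVP in the gas phase stands at 10.5 kcal/mol above the complex of the two partners; C8-C7 is 2.65 Å long (bond order 0.07), O5-C9 is 2.59 Å long (0.06).

The nitro group on C9 is the reference for the shape, and the transition state is endo. Where, on the way to the C8-C7 and O5-C9 bonds, does it lie? The transition state comes at 42% of the stretch of the path in which the bonds change. How far have the bond changes around C8 and C9 come there? Judged by how far the bond changes have come at the transition state, 28% on average (under 40% early, over 60% late), the transition state is early; the per cent of the stretch says where it lies on the way, which is another measure. How high is the transition state that C8, C7, O5 and C9 have to cross? The calculation gives a barrier of 14.7 kcal/mol in electronic energy above the complex of the two partners at B3LYP-D3(BJ)/def2-SVP in the gas phase. Beside it stands a barrier of 16.6 kcal/mol in electronic energy above the complex of the two partners at ωB97M-V/def2-TZVP//B3LYP-D3(BJ)/def2-SVP in the gas phase. For C8-C7 and O5-C9, the path runs in one stage.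

Beyond the transition state, C8-C7 and O5-C9 are again the bonds to read. 75% into the stretch of the path in which the bonds change, the electronic energy at B3LYP-D3(BJ)/def2-SVP in the gas phase stands at 2.6 kcal/mol below the complex of the two partners; C8-C7 is 1.83 Å long (bond order 0.77), O5-C9 is 1.80 Å long (0.71). The point at 75% of that stretch is not the path's end: its energy stands 33.9 kcal/mol above the minimum at the product end of the path. The step has a reaction energy of -36.5 kcal/mol in electronic energy between the minima at the two ends of the path at B3LYP-D3(BJ)/def2-SVP in the gas phase.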